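In `C[C:3]#[CH:7].c1cncc([S:9][OH:4])c1>>C/[CH:3]=[CH:7]/[S@@:9](c1cccnc1)=[O:4]`, the bonds to make are C3-H4 and C7-S9 and the bond to break is O4-H4: the hydrogen H4 goes from oxygen O4 to carbon C3, and sulfur S9 takes hold of carbon C7. The alkyne is propyne, with its triple bond between C3 and C7. C7 is the terminal carbon and bears one hydrogen; C3 is the inner carbon and bears the methyl group. The other molecule is a sulfenic acid: S9 carries the hydroxyl group made up of O4 and H4 on one side and a pyridine ring on the other. The ring is bound to S9 through a carbon with one ring carbon between it and the ring nitrogen. The product, a vinyl sulfoxide, has a double bond between C3 and C7, drawn (E), and O4 stands on S9 as the sulfoxide oxygen, with S9 drawn in a defined configuration.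

Of this reaction's class 43 reactions are computed by us and summarised on a card (the numbers of one class's reactions, counted together); each is, as drawn, a syn addition of a sulfenic acid to an alkyne over five centres, giving the vinyl sulfoxide; all of them pair a terminal alkyne with methanesulfenic acid or another sulfenic acid; the card takes, of each reaction, the path that forms the new stereogenic double bond in the (E) form. The card's reactions differ from one another in the group on the triple bond and the group on the sulfur of a sulfenic acid; in all else that is drawn they are alike. At ωB97M-V/def2-TZVP//B3LYP-D3(BJ)/def2-SVP in the gas phase, all energies are electronic; a barrier counts from the separated molecules. The card's barriers have a median of 14.5 kcal/mol; eight of ten lie between 9.9 kcal/mol and 17.8 kcal/mol. The card checks itself: one member is left out and estimated by the median of the rest, and so each in turn; the mean miss is 2.6 kcal/mol, and for 42% of the members the estimate comes within two kcal/mol. The other members' median gives this reaction 14.5 kcal/mol. Computed, this reaction's barrier comes to 17.6 kcal/mol. This reaction's barrier falls inside the span of eight of ten of the card's barriers. The estimate stands 3.1 kcal/mol too low, which is about as large as the 2.6 kcal/mol that the card errs by on the mean. At the saddle point, in eight of ten of the card's reactions C3-H4 measures between 1.41 Å and 1.57 Å; the card's estimate is 1.49 Å, the calculated length 1.41 Å; in eight of ten of the card's reactions C7-S9 measures between 2.28 Å and 2.38 Å; the card's estimate is 2.33 Å, the calculated length 2.37 Å; in eight of ten of the card's reactions O4-H4 measures between 1.09 Å and 1.19 Å; the card's estimate is 1.14 Å, the calculated length 1.20 Å.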